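`C[C:7](=O)[NH:4][CH2:3]C`

Start with the ring of four atoms that you find at the saddle point: H3, C3, N4 and C7, the atoms in which the bonds change. Here is the reaction as drawn: `C[C:7](=O)[NH:4][CH2:3]C>>[H]/[N:4]=[CH:3]\C.C[CH:7]=O`. The steps of one class all share one pattern of changing bonds between the same elements; in this step a carbon-hydrogen bond forms, a carbon-hydrogen bond breaks, a carbon-nitrogen bond breaks and a carbon-nitrogen single bond becomes a double bond; the members are steps that start from one molecule, taken from two public data sets and computed anew. Of a structure only the changing bonds, and which of them have an atom in common, decide on membership; 10 non-hydrogen atoms is the largest member's size.

What do you have on the left? One molecule, a secondary amide. Its carbonyl carbon, C7, carries a methyl group and a doubly bonded oxygen, and its single bond to N4 is the amide bond. N4 carries one hydrogen and is also bonded to C3. And C3? That is the methylene carbon of an ethyl group: it bears a methyl group and two hydrogens, and one of those two is H3. Now read the labels on the right. Where does H3 stand there? On C7. You can see that C3-H3 breaks and C7-H3 forms. N4-C7 breaks as well, which leaves two molecules. In the same step, C3-N4 rises to a double bond. What is new on the right? You have the imine `[H]/[N:4]=[CH:3]\C`, with its new double bond between C3 and N4; C3 now bears a methyl group and one hydrogen, and N4 bears one hydrogen. Beside it you have acetaldehyde, `C[CH:7]=O`, where C7 now bears the former H3, its methyl group and its oxygen.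

Both barriers count from the minimum at the reactant end of the path, at B3LYP-D3(BJ)/def2-SVP, with geometries and harmonic frequencies of that level, as an ideal gas at 298.15 K and 1 atm; in this class one molecule passes through the saddle point. To reach a free energy of activation the electronic barrier is corrected for zero-point energy, for thermal enthalpy and, through minus the temperature times its change, for entropy. This step's barrier: 88.8 kcal/mol in electronic energy, 86.9 kcal/mol in free energy; the correction is -1.9 kcal/mol. In the 83 steps counted for this class the median correction is -3.5 kcal/mol, four in five from -5.1 kcal/mol to -2.4 kcal/mol; this step's correction lies over that range. On a further step of the class take 3.5 kcal/mol off the electronic barrier and keep a margin of 1.6 kcal/mol: that held in at least four of five counted steps. Applied here the rule yields 85.3 kcal/mol, the calculation 86.9 kcal/mol; that leaves 1.6 kcal/mol, which is inside the margin; the margin is the greater distance from the median to an end of the range, so a step past the end nearer the median may still fall inside it.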